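`c1ccc(C[N+:4]([BH3-:5])=[CH2:1])cc1`

Question: what happens to the shift of H5 from B5 to C1 when the group on N4 is a benzyl group in one reaction and a 4-methoxyphenyl group in the other?

Answer: the benzyl member is drawn as `c1ccc(C[N+:4]([BH3-:5])=[CH2:1])cc1>>c1ccc(C[N:4]([BH2:5])[CH3:1])cc1`, and the 4-methoxyphenyl member as `COc1ccc([N+:4]([BH3-:5])=[CH2:1])cc1>>COc1ccc([N:4]([BH2:5])[CH3:1])cc1`. In both reactants N4 has three neighbours: the boron atom B5, which bears three hydrogens, the methylene end C1, joined by a double bond, and the varied group. The reactant is drawn with a positive charge on N4 and a negative one on B5, and the product is drawn neutral at both atoms. H5-C1 forms, B5-H5 breaks, and C1-N4 drops to a single bond.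

The change sits on N4, next to both atoms that exchange H5. In the benzyl member a methylene group stands between N4 and the ring. In the 4-methoxyphenyl member the ring stands on N4 itself, with the methoxy group at the ring position opposite N4. This leaves three questions. How high is the barrier in each member? How far has each bond come at the transition state? Where does the step end?

Energies come first, and throughout, energies are given in electronic energy at ωB97M-V/def2-TZVP//B3LYP-D3(BJ)/def2-SVP in the gas phase and a barrier is counted from the reactant at its lowest located minimum, unless something else is named. For this pair, going from the 4-methoxyphenyl member to the benzyl member raises the barrier in electronic energy above the reactant at its lowest located minimum at ωB97M-V/def2-TZVP//B3LYP-D3(BJ)/def2-SVP in the gas phase by 1.4 kcal/mol, from 27.5 kcal/mol to 28.9 kcal/mol.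

Now the saddle points, where the bond orders are of Wiberg's kind, in the IAO basis and the charges are IAO charges, at B3LYP-D3(BJ)/def2-SVP. Along the path, the transition state is early in both members. The group stands next to C1 and B5, and the bonds to inspect are H5-C1 and B5-H5, then the charges on the three atoms that H5 passes between and carries. In the calculation, the two members are about the same in the share of its change in bond order that H5-C1 has made, the share of its change in bond order that B5-H5 has made, the charge on B5, the charge on H5 and the charge on C1, all at the transition state.

The step ends at `BN(C)Cc1ccccc1` for the benzyl member and at `BN(C)c1ccc(OC)cc1` for the 4-methoxyphenyl member. For these two ends, the reaction energy in electronic energy between the reactant and the product, each at its lowest located minimum at ωB97M-V/def2-TZVP//B3LYP-D3(BJ)/def2-SVP in the gas phase for the 4-methoxyphenyl member, -31.0 kcal/mol, and that for the benzyl member, -30.5 kcal/mol, are about the same.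

Read at the level of the geometries, the barrier in electronic energy above the reactant at its lowest located minimum at B3LYP-D3(BJ)/def2-SVP in the gas phase for the benzyl member, 30.3 kcal/mol, is higher than that for the 4-methoxyphenyl member, 28.0 kcal/mol.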